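Start with the groups that stand around the reacting atoms in this reaction: `CC(C)(C)[C@@H:2](C)[C:1](=O)[CH:8]=[N+:4]=[N-:5]>>CC(C)(C)[C@@H:2](C)[CH:8]=[C:1]=O.[N:4]#[N:5]`. What does C2 carry? It carries a tert-butyl group, a methyl group and one hydrogen, and its fourth bond goes to C1, so C2 is a stereocentre. And C1? It is a carbonyl carbon, with a doubly bonded oxygen, C2 on one side and C8 on the other. C8 bears one hydrogen and is doubly bonded to N4, and N4 is doubly bonded to N5. The drawing puts a formal positive charge on N4 and a formal negative charge on N5. So the reactant `C[C@@H](C(=O)C=[N+]=[N-])C(C)(C)C` is a diazo ketone, and its diazo group stands on the carbon next to the carbonyl carbon. On the right you find two molecules: the ketene `C[C@@H](C=C=O)C(C)(C)C` and dinitrogen, `N#N`.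

The step drawn here, read from left to right, is a Wolff rearrangement.

Now compare the two sides, atom by atom. Where has C2 gone? In the reactant it is joined to C1, and in the ketene it is joined to C8. So C2-C1 breaks and C2-C8 forms: C2 moves across to the neighbouring carbon and takes its tert-butyl group, its methyl group and its hydrogen along. What happens to the nitrogens? C8-N4 breaks, and N4 and N5 leave as a neutral molecule. N4-N5 is drawn double on the left and triple on the right. That leaves the bond between the two carbons that stay behind in the chain. C1-C8 rises to a double bond, and C1 keeps its oxygen, so C1 ends with two double bonds, one to C8 and one to oxygen. C8 keeps its hydrogen and now carries C2 as well. How many bonds are made and lost outright? One forms and two break, all in the same step, and the formal charges of the diazo group are gone on the right. C2 is drawn as a stereocentre on both sides.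

At B3LYP-D3(BJ)/def2-SVP in the gas phase: electronic energies, counted from the minimum at the reactant end of the path; a bond's progress is the share made of its change in Wiberg bond order between the path's two ends. The step has a barrier of 42.9 kcal/mol and a reaction energy of -23.6 kcal/mol. At the saddle point C2-C8 measures 2.23 Å (bond order 0.16), C2-C1 measures 1.59 Å (bond order 0.81) and C8-N4 measures 2.17 Å (bond order 0.23).

The 90 steps of its class, computed alike, have a median of 40% for how far the three forming and breaking bonds have come at the saddle point, and eight of ten lie between 39% and 41%; here it is 38% on the mean: this step lies at the lower edge of that span, within a point of its end. Halved at the median of their reaction energies, -23.2 kcal/mol, these steps show a median of 40% at the saddle points of the more downhill half and of 40% in the other half: within a point of each other: in this class the two halves do not part; this step is of the more downhill half. Beside two other classes computed alike, from the most downhill on, each with its median reaction energy and the median of how far the bonds have come at its saddle points: a 1,3-dipolar cycloaddition of an azomethine ylide to an alkyne, 123 steps: -67.2 kcal/mol, 21%; this step's class, 90 steps: -23.2 kcal/mol, 40%; a [1,5]-sigmatropic hydrogen shift, 508 steps: -3.4 kcal/mol, 49%. Within one point of the median of this step's class: there lie eight of ten or more of its steps, and so much a next step of the class has to allow for. With the geometries unchanged, a better level, ωB97M-V/def2-TZVP, gives this step a barrier of 33.0 kcal/mol. For steps of this kind ωB97M-V/def2-TZVP puts the reaction energy about 10 kcal/mol lower than B3LYP-D3(BJ)/def2-SVP does, which would make it about -34 kcal/mol for this step. At ωB97M-V/def2-TZVP the median reaction energy for this step's class would be about -33 kcal/mol in place of -23.2 kcal/mol.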